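The reactant `[CH2:8]=[CH:7][CH2:5][S:6][C:3](=[CH2:4])COC` is an allyl vinyl sulfide and carries no formal charges. C3 is the substituted carbon of the vinyl unit: it bears the sulfur S6 and a methoxymethyl group, and it is double-bonded to the methylene end C4. The ether oxygen of that group stands one carbon away from C3, and no reacting atom bears it directly. On its other side S6 is bonded to the methylene carbon C5 of the allyl unit. C5 is bonded to C7, and C7 is double-bonded to the methylene end C8. With labels on the reacting atoms, the step is `COC[C:3]([S:6][CH2:5][CH:7]=[CH2:8])=[CH2:4]>>COC[C:3](=[S:6])[CH2:4][CH2:8][CH:7]=[CH2:5]`. Read along the reactant, C4, C3, S6, C5, C7 and C8 make an open chain of six atoms, with a double bond at each end and the bond from S6 to C5 in the middle. The two ends of this chain are the atoms that meet: C4-C8 forms. The middle of the chain is where it parts: S6-C5 breaks. At the sulfur end, C3-S6 rises to a double bond and C4-C3 drops to a single bond. At the other end, C5-C7 rises to a double bond and C7-C8 drops to a single bond. One bond thus forms, one breaks, and four change their order in the same step. No atom is gained or lost, so the product `[CH2:5]=[CH:7][CH2:8][CH2:4][C:3](=[S:6])COC` is an isomer of the reactant. It is a thioketone in which C3 still bears the methoxymethyl group, and C5 has become the methylene end of a new terminal alkene. At the saddle point the reacting atoms form a ring of six atoms, and its shape is a chair.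

No structure was relaxed in a solvent: each number there rests on single points at the gas-phase geometries and is set against the gas phase; energies are electronic, at B3LYP-D3(BJ)/def2-SVP, the barrier counted from the minimum at the reactant end of the path; 0.5 kcal/mol or less counts as about the same. The calculation gives a barrier of 17.8 kcal/mol in the gas phase. With the conductor-like model, acetonitrile lowers the barrier by 0.4 kcal/mol; toluene lowers it by 0.2 kcal/mol: both count as about the same as in the gas phase. With SMD, acetonitrile lowers the barrier by 0.6 kcal/mol; toluene lowers it by 0.7 kcal/mol. Which of the two continuum models is used, the conductor-like one or SMD, moves the barrier by no more than 0.5 kcal/mol for either solvent. Charges are IAO charges. The labelled atoms are the sulfur S6 and the carbons C3, C4, C5, C7 and C8 as drawn, and at them C4-C8 forms, S6-C5 breaks, C3-S6 and C5-C7 rise to double bonds, and C4-C3 and C7-C8 drop to single bonds. Signs aside, the labelled atoms bear 0.14 e less charge at the transition state than at the reactant end of the path. In every 100 of the 7,221 steps computed alike whose labelled atoms bear over 0.10 e less charge, signs aside, at the transition state, acetonitrile in the conductor-like model lowers the barrier in 31, raises it in 32 and leaves it about the same in 37: this step belongs to the 37 with about the same barrier; in SMD acetonitrile lowers this step's barrier.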